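In `O=S(=O)(c1ccccc1)[N:7]=[N+:3]=[N-:5].C/[CH:4]=[CH:2]\[N+](=O)[O-]>>C[C@@H:4]1[N:7](S(=O)(=O)c2ccccc2)[N:3]=[N:5][C@@H:2]1[N+](=O)[O-]` the bonds that have to be made are N7-C4 and N5-C2, and no pair of bonded atoms is parted.

As drawn, from left to right, this step is a 1,3-dipolar cycloaddition of an azide to an alkene.

The left side holds two molecules. One is benzenesulfonyl azide, a chain of three nitrogens in which N7 carries the sulfonyl sulfur, N3 in the middle has a formal positive charge and N5 at the end has a formal negative charge. The other is a nitroalkene of three carbons: C4 and C2 share a double bond, C4 carries a methyl group and one hydrogen, C2 carries the nitro group and one hydrogen, and the methyl and nitro groups stand cis across the double bond. The right side holds one molecule, a five-membered triazoline ring with the atoms in the sequence C4, N7, N3, N5, C2. The new bond N7-C4 joins the sulfonyl-bearing nitrogen to the methyl-bearing carbon, and the new bond N5-C2 joins the terminal nitrogen to the nitro-bearing carbon. C4-C2 drops to a single bond, and N7-N3 drops to a single bond. N3 and N5 are joined by a double bond in the product, and neither bears a formal charge there. N7 has three bonds in the ring product, to sulfur, N3 and C4. C4 and C2 are stereocentres, with the configurations written in the product.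

Each reaction energy is taken between the separate, relaxed molecules of the two sides; the comparison is of electronic energies in the gas phase; the geometries come from B3LYP-D3(BJ)/def2-SVP and stay the same at both levels. For this step the calculation gives a reaction energy of -23.1 kcal/mol at M06-2X/def2-TZVP and of -27.1 kcal/mol at ωB97M-V/def2-TZVP: the reaction energy shifts by -4.0 kcal/mol. Within the class, over 636 counted steps, the median shift is -3.4 kcal/mol and eight of ten fall between -4.0 kcal/mol and -2.8 kcal/mol; this step, one of those counted, lies at the lower end of that span. As to a further step of the class, take 3.4 kcal/mol off the value at M06-2X/def2-TZVP, and the result estimates that step's reaction energy at ωB97M-V/def2-TZVP, allowing 0.6 kcal/mol, that span's farthest reach from its median; such a margin covers the move from one level to the other and says nothing of the error left at the second. Worked on this step, -23.1 kcal/mol less 3.4 kcal/mol makes -26.5 kcal/mol; at ωB97M-V/def2-TZVP the calculation gives -27.1 kcal/mol; the two values lie 0.6 kcal/mol apart, inside the margin.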